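`Fc1c(F)c(F)c([B:1](c2c(F)c(F)c(F)c(F)c2F)[CH2:6][C:5]#[N:8])c(F)c1F`

Question: how high is the barrier of the step below, and how does that number depend on the level of theory?

Boron B1 bears two pentafluorophenyl rings and the methylene carbon C6. Next to C6 stands the nitrile carbon C5, which is triple-bonded to the nitrogen N8. The step as drawn is `Fc1c(F)c(F)c([B:1](c2c(F)c(F)c(F)c(F)c2F)[CH2:6][C:5]#[N:8])c(F)c1F>>Fc1c(F)c(F)c([B:1](c2c(F)c(F)c(F)c(F)c2F)[N:8]=[C:5]=[CH2:6])c(F)c1F`. As drawn, from left to right, this step is a 1,3 shift of boron from carbon to nitrogen in alpha-boryl nitriles. B1-N8 forms and B1-C6 breaks, so boron ends up on the nitrogen. In the drawing, C6-C5 rises to a double bond, and the triple bond C5-N8 becomes a double bond. The product therefore carries a ketenimine unit on boron.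

From the structures one would expect the two pentafluorophenyl rings to leave boron hungry for the lone pair of N8. That pull should ease the migration. The forecaster reasoned that the linear cyano group would have to bend back toward boron. It judged that B1-C6 would be a strong bond to give up. For the overall energy, the forecaster reasoned that losing the stable triple bond would make the change from nitrile to ketenimine cost energy. It expected lone-pair donation to strengthen the new bond to boron and pay that cost back. The two effects should almost cancel, with the product expected to lie below the reactant.

Now the height of the climb. What follows is electronic energy at ωB97M-V/def2-TZVP on geometries from B3LYP-D3(BJ)/def2-SVP in the gas phase, with each barrier counted from the reactant at its lowest located minimum, wherever nothing else is named. The calculation gives a barrier that comes to 25.6 kcal/mol above the reactant at its lowest located minimum, in electronic energy at ωB97M-V/def2-TZVP//B3LYP-D3(BJ)/def2-SVP in the gas phase. On this height, the blind forecast of 28.0 kcal/mol for the barrier in electronic energy above the reactant at its lowest located minimum at ωB97M-V/def2-TZVP//B3LYP-D3(BJ)/def2-SVP in the gas phase lies 2.4 kcal/mol over the calculated value.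

The same structures can be taken to other levels of theory. On the geometries optimised at B3LYP-D3(BJ)/def2-SVP, the saddle point's and those of the minima on both sides, the barrier in electronic energy above the reactant at its lowest located minimum in the gas phase comes to 26.3 kcal/mol at B3LYP-D3(BJ)/def2-SVP, 28.2 kcal/mol at B3LYP/6-31G(d), 26.8 kcal/mol at B3LYP-D3(BJ)/6-31G(d), 22.7 kcal/mol at M06-2X/6-31G(d) and 25.6 kcal/mol at ωB97M-V/def2-TZVP. Three of these values can be set against the level that produced the geometries. In the first comparison, with B3LYP-D3(BJ)/def2-SVP as the reference, B3LYP/6-31G(d)//B3LYP-D3(BJ)/def2-SVP gives a barrier, counted from the reactant at its lowest located minimum, that is 1.9 kcal/mol higher, in electronic energy in the gas phase. In the second, with B3LYP-D3(BJ)/def2-SVP as the reference, B3LYP-D3(BJ)/6-31G(d)//B3LYP-D3(BJ)/def2-SVP moves the barrier, counted from the reactant at its lowest located minimum, by no more than 0.5 kcal/mol, in electronic energy in the gas phase: the two values count as about the same. In the third, with B3LYP-D3(BJ)/def2-SVP as the reference, M06-2X/6-31G(d)//B3LYP-D3(BJ)/def2-SVP gives a barrier, counted from the reactant at its lowest located minimum, that is 3.6 kcal/mol lower, in electronic energy in the gas phase.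

The step leads on to the product. The path ends at a reaction energy that comes to -2.5 kcal/mol between the minima at the two ends of the path, in electronic energy at ωB97M-V/def2-TZVP//B3LYP-D3(BJ)/def2-SVP in the gas phase. The same path has a reaction energy that comes to -8.8 kcal/mol between the minima at the two ends of the path, in electronic energy at B3LYP-D3(BJ)/def2-SVP in the gas phase. The calculation also holds a reaction energy that comes to -1.4 kcal/mol between the reactant and the product, each at its lowest located minimum, in electronic energy at ωB97M-V/def2-TZVP//B3LYP-D3(BJ)/def2-SVP in the gas phase. The blind forecast of -3.0 kcal/mol for the reaction energy in electronic energy between the reactant and the product, each at its lowest located minimum at ωB97M-V/def2-TZVP//B3LYP-D3(BJ)/def2-SVP in the gas phase lies 1.6 kcal/mol under the calculated value and counts as a hit.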